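Put this step on the board with me and read it from left to right: `CC(C)Oc1ccc[c:1]([C:9](=O)[N:4]=[N+:7]=[N-:5])c1>>CC(C)Oc1ccc[c:1]([N:4]=[C:9]=O)c1.[N:7]#[N:5]`. The step drawn here, read from left to right, is a Curtius rearrangement. The forecaster pictured one concerted motion. It reasoned that C1 would leave C9 for N4 and that the N4-N7 bond would let go in the same motion.

What does the drawing give you to work with? The aryl carbon C1 sits on the carbonyl carbon C9, and N4 carries the two further nitrogens of the azide. As drawn, C1-N4 forms while C1-C9 and N4-N7 break, and N7 and N5 leave as dinitrogen.

How high should the barrier be? The forecaster argued that the departure of dinitrogen in the same motion would help pay for the carbon-carbon bond that breaks. It reasoned that an aryl group should migrate reasonably well. The forecaster thought the ring pi system could bridge C9 and N4 at the transition state. The ring carries an isopropoxy group, meta to C1. The forecaster reasoned that this oxygen could push no electron density onto the migrating carbon. It expected a barrier close to that of a bare phenyl ring, perhaps slightly above it. The forecaster judged the concerted barrier of an aroyl azide to be the right reference for its figure.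

And the shape of the saddle point? The forecaster pictured the carbonyl intact with C1 partway between its two partners. It expected C1-C9 to be clearly stretched and still unbroken. It expected C1-N4 to be still long. The forecaster argued that N4-N7 would already be well extended. The forecaster concluded that the transition state would be central, neither early nor late.

Now to the calculation. One convention comes along: unless something else is named, an energy here is an electronic energy at PBE0-D3(BJ)/def2-TZVP on geometries from B3LYP-D3(BJ)/def2-SVP in the gas phase, and a barrier is counted from the reactant at its lowest located minimum. Next, the climb itself. Keeping the structures of the saddle point and of the minima on both sides as B3LYP-D3(BJ)/def2-SVP gave them, the barrier in electronic energy above the reactant at its lowest located minimum in the gas phase is 41.0 kcal/mol at B3LYP-D3(BJ)/def2-SVP, 35.4 kcal/mol at B3LYP/6-31G(d), 36.1 kcal/mol at M06-2X/def2-TZVP, 31.8 kcal/mol at ωB97M-V/def2-TZVP and 39.5 kcal/mol at PBE0-D3(BJ)/def2-TZVP. The blind forecast of 27.5 kcal/mol for the barrier in electronic energy above the reactant at its lowest located minimum at PBE0-D3(BJ)/def2-TZVP//B3LYP-D3(BJ)/def2-SVP in the gas phase came out 12.0 kcal/mol too low.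

What of the medium? Going from the gas phase to a conductor-like polarizable continuum model of acetonitrile at B3LYP-D3(BJ)/def2-SVP, in electronic energy, lowers the barrier, counted from the reactant at its lowest located minimum, by 2.4 kcal/mol. And the second medium? Going from the gas phase to a conductor-like polarizable continuum model of toluene at B3LYP-D3(BJ)/def2-SVP, in electronic energy, lowers the barrier, counted from the reactant at its lowest located minimum, by 1.3 kcal/mol. And the two ends of the step? Between them stands a -43.2 kcal/mol reaction energy in electronic energy between the separate, relaxed molecules of the two sides at PBE0-D3(BJ)/def2-TZVP//B3LYP-D3(BJ)/def2-SVP in the gas phase.

Back to the structures. Is the path one motion? The path has a single stage. Its saddle point has a single imaginary frequency of 548i cm-1.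

Take the bond that C1 leaves. The path starts from a C1-C9 distance of 1.49 Å at the reactant end of the path and passes through a C1-C9 distance of 1.56 Å at the transition state. The forecast of 1.85 Å for C1-C9 came out 0.29 Å too long.

Next, the bond that forms at C1. The path ends on a C1-N4 distance of 1.39 Å at the product end of the path, and it passes through a C1-N4 distance of 2.12 Å at the transition state. The forecast of 2.05 Å for C1-N4 came out 0.07 Å too short, which counts as a hit.

That leaves the bond to dinitrogen. The calculation carries it from an N4-N7 distance of 1.24 Å at the reactant end of the path to an N4-N7 distance of 1.78 Å at the transition state.

How far has each bond come? The charges are IAO charges and the bond orders are of Wiberg's kind, in the IAO basis, at B3LYP-D3(BJ)/def2-SVP. The structure shows C1-N4 with a bond order of 0.18 at the transition state, C1-C9 with a bond order of 0.81 and N4-N7 with a bond order of 0.49. Beside them stand C9-N4 with a bond order of 1.41 and N7-N5 with a bond order of 2.86. Set the two breaking bonds against each other: the bond order of C1-C9 at the transition state, 0.81, is larger than that of N4-N7, 0.49.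

What about the nitrogen that leaves? The calculation has N7 with a charge of 0.36 e at the reactant end of the path, then N7 with a charge of 0.14 e at the transition state. And the nitrogen that stays? It carries N4 with a charge of -0.31 e at the reactant end of the path, then N4 with a charge of -0.26 e at the transition state.

Now scale the bond orders by the change each bond has to make. C1-N4 stands at 16% of its change in bond order, C1-C9 stands at 21% of its change in bond order, and N4-N7 stands at 66% of its change in bond order. What about the sequence along the path? Along the path N4-N7 changes before C1-N4, and along the path C1-C9 lags behind N4-N7. And the motion across the saddle point? Of the stretching of the three forming and breaking bonds in the imaginary mode, N4-N7 makes up 71%. Of the stretching of the three forming and breaking bonds in the imaginary mode, C1-N4 makes up 27%, and of the stretching of the three forming and breaking bonds in the imaginary mode, C1-C9 makes up 2%.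

Now the overall count. The three forming and breaking bonds have made 34% of their change in bond order on average at the transition state. Where on the path, then, does the saddle point sit? The blind forecast that the transition state would be central does not hold: the saddle point is early. For steps of this kind the more reliable ωB97M-V/def2-TZVP puts the reaction energy about 9 kcal/mol lower than PBE0-D3(BJ)/def2-TZVP does, which would make it about -52 kcal/mol for this step.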